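Look at the two partners as drawn. The diene `[CH2:1]=[CH:8]/[CH:7]=[CH:9]/C#N` has a methylene end, C1, at one terminus and carries a cyano group on C9 at the other. The dienophiles are `[CH2:3]=[CH:5]C(=O)N(C)C` and `[CH2:3]=[CH:5][N+](=O)[O-]`, and each has a methylene end, C3, and a group on C5. C1-C3 and C9-C5 are the new bonds, so a ring of six atoms closes. C8-C7 rises to a double bond, while C1-C8, C7-C9 and C3-C5 each drop to a single bond.

The two reactions differ in one group: a dimethylcarbamoyl group in one member and a nitro group in the other. That group sits directly on C5, an atom that gains a bond.

From the structures the forecaster reasoned that the cyano group would make the diene a reluctant partner. The forecaster argued that the reaction would then lean on how hard the group on C5 could pull electrons. The forecaster thought that a nitro group should pull very strongly and lower the empty orbital of the dienophile. The forecaster judged that the tertiary amide should be a weak activator, since its nitrogen lone pair would feed back into the carbonyl. The forecaster expected the nitro member to have the lower barrier, and it judged how wide the gap should be.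

Barriers are counted from the separated molecules; unless something else is named they are given in electronic energy, in the gas phase, at ωB97M-V/def2-TZVP//B3LYP-D3(BJ)/def2-SVP. Take the order of the two barriers: the blind forecast that the nitro member would have the lower barrier does not hold: the barrier in electronic energy above the separated molecules at ωB97M-V/def2-TZVP//B3LYP-D3(BJ)/def2-SVP in the gas phase for the dimethylcarbamoyl member, 13.2 kcal/mol, is lower than that for the nitro member, 18.0 kcal/mol. As for the width of the gap, the blind forecast of 7.0 kcal/mol for the gap by which the nitro member would lie below the other, both barriers taken in electronic energy above the separated molecules at ωB97M-V/def2-TZVP//B3LYP-D3(BJ)/def2-SVP in the gas phase, came out 11.8 kcal/mol too large. With the nitro group on C5 in place of the dimethylcarbamoyl group, the barrier in electronic energy above the separated molecules at ωB97M-V/def2-TZVP//B3LYP-D3(BJ)/def2-SVP in the gas phase of the nitro member lies 4.8 kcal/mol above that of the dimethylcarbamoyl member.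

Now the transition states, one bond at a time. The changed group sits on C5. The bond to ask about is C9-C5, the new bond at that atom, and C1-C3 is its companion. Start with the dimethylcarbamoyl member: C1-C3 at the transition state of the dimethylcarbamoyl member, 2.06 Å, is shorter than C9-C5, 2.46 Å. Turning to the nitro member, C9-C5 at the transition state of the nitro member, 2.48 Å, is longer than C1-C3, 2.07 Å.

Progress along a bond needs a yardstick. By bond order is meant the Wiberg bond order in the IAO basis, at B3LYP-D3(BJ)/def2-SVP. At the transition state of the nitro member, C1-C3 is further along than C9-C5. The two members can now be set side by side: the two members are about the same in the C1-C3 distance, the C9-C5 distance, the mean share of their change in bond order that the two forming bonds have made and the synchronicity, all at the transition state.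

How far along the path does each member stand at its transition state? The transition state is early in both members.

Where the step ends comes next. The reaction energy in electronic energy between the separate, relaxed molecules of the two sides at ωB97M-V/def2-TZVP//B3LYP-D3(BJ)/def2-SVP in the gas phase for the dimethylcarbamoyl member, -46.0 kcal/mol, and that for the nitro member, -45.9 kcal/mol, are about the same.

A second pair of barriers stands beside the first: the barrier in electronic energy above the separated molecules at B3LYP-D3(BJ)/def2-SVP in the gas phase for the nitro member, 10.2 kcal/mol, is higher than that for the dimethylcarbamoyl member, 5.8 kcal/mol.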